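`[CH2:8]=[N+:6]=[N-:7].CC/[CH:5]=[CH:3]/C`

Two bonds have to be made: C8-C3 forms and N7-C5 forms. No bond is broken outright. The starting materials are `[CH2:8]=[N+:6]=[N-:7]`, a chain of three atoms with the methylene carbon C8 at one end, the formally positive N6 in the middle and the formally negative N7 at the other end, and the alkene `CC/[CH:5]=[CH:3]/C`, in which C3 carries a methyl group and C5 an ethyl group on opposite sides of the double bond. The product is `CC[C@@H:5]1[N:7]=[N:6][CH2:8][C@H:3]1C`. Its ring holds C8, N6, N7, C5 and C3, five atoms as drawn, and the methyl and ethyl groups now stand on two neighbouring stereocentres. Inside this ring the drawn bonds have shifted. C3-C5 drops to a single bond. C8-N6 drops to a single bond as well. The formal charges on N6 and N7 are gone in the product, and these two nitrogen atoms are joined by a double bond. In the transition state the reacting atoms form a ring of five atoms.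

The structures leave several things open. Where on the path does the transition state lie? How long are the two new bonds at the points along the way, and what are their bond orders there? Do the bond changes run in one stage or in several? How high is the barrier?

Two conventions are needed for the walk along the path. As to the bonds, by bond order is meant the Wiberg bond order in the IAO basis, by charge the IAO charge. As to the energies, unless something else is named, an energy here is an electronic energy at B3LYP-D3(BJ)/def2-SVP in the gas phase, and a barrier is counted from the complex of the two partners.

The walk starts on the reactant side, and what there is to look at is the pair of gaps between the ends of the three-atom chain and the two alkene carbons. In the calculation, at 27% of the stretch of the path in which the bonds change the electronic energy at B3LYP-D3(BJ)/def2-SVP in the gas phase is 17.7 kcal/mol above the complex of the two partners, with C8-C3 at 2.37 Å (bond order 0.22), N7-C5 at 2.39 Å (0.18).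

The next thing to look for is the top of the profile. The computed path shows that the transition state comes at 37% of the stretch of the path in which the bonds change. As to its character, judged by how far the bond changes have come, the transition state is early. The path's own level yields a barrier in electronic energy above the complex of the two partners at B3LYP-D3(BJ)/def2-SVP in the gas phase that comes to 19.0 kcal/mol. A single-point energy on the same geometries leads to a barrier in electronic energy above the complex of the two partners at ωB97M-V/def2-TZVP//B3LYP-D3(BJ)/def2-SVP in the gas phase that comes to 21.7 kcal/mol.

Next comes the question of how the bond changes are spread over the path. According to the bond orders, along the path the bonds change in one stage. Each of the two new bonds has a midpoint of its own: C8-C3 is half changed at 46% of the stretch of the path in which the bonds change, and N7-C5 is half changed at 52% of that stretch.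

What remains is a look at the product side of the summit, again at the two closing gaps and at the energy that goes with them. There, at 48% of the stretch of the path in which the bonds change the electronic energy at B3LYP-D3(BJ)/def2-SVP in the gas phase is 16.7 kcal/mol above the complex of the two partners, with C8-C3 at 2.09 Å (bond order 0.54), N7-C5 at 2.20 Å (0.44).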